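What barrier and what transition state belong to the step `CC[SiH2:2][CH2:9][C:4]#[N:5]>>CC[SiH2:2][N:5]=[C:4]=[CH2:9]`?

The forecaster thought that the silicon would simply slide along the three-atom unit C9, C4, N5 while the pi system would reorganise. As drawn, from left to right, this step is a 1,3 shift of silicon from carbon to nitrogen in alpha-silyl nitriles. As drawn, Si2 is bonded to C9 on the left and to N5 on the right. The Si2-N5 bond forms and the Si2-C9 bond breaks. C4-N5 is drawn triple on the left and double on the right, and C9-C4 rises to a double bond.

The forecaster pictured silicon bridging C9 and N5 with roughly equal, partly formed bonds. It concluded that the transition state would be central, with silicon roughly midway. The forecaster reasoned that silicon should tolerate such bridging better than carbon, because its large, polarisable valence shell should ease it. The forecaster expected the approach to nitrogen to be the costly part of the step, because silicon would have to come in at a sharp angle across the linear nitrile. The nitrogen lone pair was expected to point away along the axis. The forecaster expected Si2-C9 to be clearly stretched from its normal length at the transition state. It expected Si2-N5 to be shorter than that but still elongated relative to the product bond, since nitrogen should be the more compact atom.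

The saddle point that the calculation locates has a single imaginary frequency of 423i cm-1, and along the path the bonds change in one stage. The breaking bond runs from Si2-C9 at 1.92 Å at the reactant end of the path to Si2-C9 at 2.38 Å at the transition state. The forecast of 2.30 Å for Si2-C9 is 0.08 Å shorter than the calculated value and counts as a hit. The forming bond has Si2-N5 at 1.76 Å at the product end of the path and, in the optimised saddle structure, Si2-N5 at 2.27 Å at the transition state. The forecast of 2.05 Å for Si2-N5 is 0.22 Å shorter than the calculated value.

Bond orders are Wiberg bond orders in the IAO basis and charges are IAO charges, at B3LYP-D3(BJ)/def2-SVP. How far have the bonds come at the saddle point? The two bonds under change carry a bond order of 0.23 for Si2-N5 at the transition state and a bond order of 0.25 for Si2-C9. Within the three-atom unit the same structure has a bond order of 1.30 for C9-C4 and a bond order of 2.35 for C4-N5. Si2-N5 stands at 25% of its change in bond order, and Si2-C9 stands at 72% of its change in bond order. On average the two forming and breaking bonds stand at 49% of their change in bond order, and the calculation assigns a synchronicity of 0.51 at the transition state. The blind forecast that the transition state would be central holds: the transition state is central. In addition, at the transition state, Si2-C9 is further along than Si2-N5. Turning to the motion across the saddle point, of the stretching of the two forming and breaking bonds in the imaginary mode, Si2-N5 makes up 53%.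

The migrating silicon carries 0.81 e on Si2 at the reactant end of the path, then 0.98 e on Si2 at the transition state. Nitrogen carries -0.25 e on N5 at the reactant end of the path, then -0.35 e on N5 at the transition state. For C9 the charges are -0.55 e on C9 at the reactant end of the path and -0.55 e on C9 at the transition state.

What remains is the energy of the step. Unless the sentence names something else, read every energy as electronic energy at ωB97M-V/def2-TZVP on geometries from B3LYP-D3(BJ)/def2-SVP in the gas phase and every barrier as measured from the reactant at its lowest located minimum. The reaction itself comes with a reaction energy of 9.3 kcal/mol in electronic energy between the reactant and the product, each at its lowest located minimum at ωB97M-V/def2-TZVP//B3LYP-D3(BJ)/def2-SVP in the gas phase. The climb to the saddle point is the last question. For the climb, on the geometries optimised at B3LYP-D3(BJ)/def2-SVP, the saddle point's and those of the minima on both sides, the barrier in electronic energy above the reactant at its lowest located minimum in the gas phase comes to 55.9 kcal/mol at B3LYP-D3(BJ)/def2-SVP, 54.6 kcal/mol at B3LYP-D3(BJ)/6-31G(d), 53.9 kcal/mol at M06-2X/6-31G(d), 50.7 kcal/mol at PBE0-D3(BJ)/def2-TZVP and 52.4 kcal/mol at ωB97M-V/def2-TZVP. The blind forecast of 38.0 kcal/mol for the barrier in electronic energy above the reactant at its lowest located minimum at ωB97M-V/def2-TZVP//B3LYP-D3(BJ)/def2-SVP in the gas phase lies 14.4 kcal/mol under the calculated value.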